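In `C[C:8](C)=[S+:5][O-:9].c1cncc(C[C:2]#[CH:3])c1>>C[C:8]1(C)[S:5][O:9][CH:3]=[C:2]1Cc1cccnc1` two bonds have to be made, C8-C2 and O9-C3, and none has to be broken. The step drawn here, read from left to right, is a 1,3-dipolar cycloaddition of a sulfine (a thiocarbonyl oxide) to an alkyne. In the sulfine, C8 carries two methyl groups and is double-bonded to S5; S5 bears a positive formal charge and holds O9, which bears a negative one. The alkyne is terminal. Its end carbon C3 carries a hydrogen, and C2 carries a methylene group that leads to a pyridine ring, attached at a ring carbon with one carbon between it and the ring nitrogen. The new carbon-carbon bond joins C8 to the substituted alkyne carbon C2, and the new carbon-oxygen bond joins O9 to the hydrogen-bearing carbon C3. On the sulfine side, C8-S5 drops to a single bond, and the drawn product has no formal charge on S5 or O9. On the alkyne side, C2-C3 goes from a triple to a double bond. The product holds a five-membered ring of C8, S5, O9, C3 and C2. The zero of every barrier is the separated molecules; all barriers rest on electronic energies from B3LYP-D3(BJ)/def2-SVP; every structure stays as optimised in the gas phase; a solvent model changes the energy alone. This step has a barrier of 13.9 kcal/mol in the gas phase and one of 15.8 kcal/mol in a conductor-like polarizable continuum model of toluene: the change of medium shifts the barrier by +1.9 kcal/mol. Taking the 695 counted steps of the class together, the shift of the barrier has +1.7 kcal/mol as its median and +0.9 kcal/mol to +2.3 kcal/mol as the span of eight in ten; this step belongs to those counted and lies within that span. Where a further step of this class comes in, add 1.7 kcal/mol to its barrier in the gas phase to estimate the one in the conductor-like model of toluene, in most cases within 0.8 kcal/mol, the farthest that the span runs from its median; the margin speaks of the shift alone and leaves open whether the continuum model is right. Worked through for this step, 13.9 kcal/mol plus 1.7 kcal/mol equals 15.6 kcal/mol; the barrier computed in the conductor-like model of toluene is 15.8 kcal/mol, a distance of 0.2 kcal/mol, inside the margin; the barrier in the gas phase, left as it is, lies 1.9 kcal/mol from the value computed in the conductor-like model of toluene.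

How often such an estimate holds was counted on some computed cases of the class; for further cases it may hold less often.

A basis as small as def2-SVP describes oxidised sulfur poorly. On the same geometries the more reliable ωB97M-V/def2-TZVP gives this step a gas-phase barrier of 24.4 kcal/mol.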